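Student: How high is the barrier of this cycloaddition, and how does the number depend on the level at which it is evaluated?

Tutor: Let us begin with the structures as drawn. The first molecule, `N#C[C:8]#[N+:4][O-:6]`, is a chain in which C8 is triply bonded to N4, N4 carries a formal positive charge and O6 a formal negative one. A cyano group sits on C8. The second molecule, `C[C:9](C)=[CH:3]Cl`, is an alkene. Its carbon C9 bears two methyl groups, and its other carbon, C3, bears a chlorine atom and a hydrogen.

Now look at the product, `C[C:9]1(C)[C:8](C#N)=[N:4][O:6][C@@H:3]1Cl`. C8 is joined to C9 and O6 is joined to C3, so two new bonds appear: C8-C9 forms and O6-C3 forms. The triple bond C8-N4 drops to a double bond, and C9-C3 drops to a single bond. At the saddle point the reacting atoms form a ring of five atoms: C8, N4, O6, C3 and C9. In the product the chlorine stays on C3, next to the ring oxygen, and the two methyl groups stay on C9, next to the carbon with the cyano group.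

The saddle point and the minima on both sides were optimised at B3LYP-D3(BJ)/def2-SVP in the gas phase. Every other level is then a single point on those structures. That leaves open what you asked. How high is the barrier at the level of the geometries? What does each other level make of it? And how much energy does the ring closure release?

One convention before any energy: what follows is electronic energy at B3LYP-D3(BJ)/def2-SVP in the gas phase wherever nothing else is named, with each barrier counted from the separated molecules.

For the barrier, keeping the structures of the saddle point and of the minima on both sides as B3LYP-D3(BJ)/def2-SVP gave them, the barrier in electronic energy above the separated molecules in the gas phase is 12.0 kcal/mol at B3LYP-D3(BJ)/def2-SVP, 18.3 kcal/mol at B3LYP/6-31G(d), 13.8 kcal/mol at B3LYP-D3(BJ)/def2-TZVP, 16.3 kcal/mol at M06-2X/6-311+G(d,p) and 18.4 kcal/mol at ωB97X-D/def2-TZVP.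

The reaction energies come next, in the same sequence of levels. The level of the geometries yields a reaction energy in electronic energy between the separate, relaxed molecules of the two sides at B3LYP-D3(BJ)/def2-SVP in the gas phase that comes to -41.0 kcal/mol. The next level returns a reaction energy in electronic energy between the separate, relaxed molecules of the two sides at B3LYP/6-31G(d)//B3LYP-D3(BJ)/def2-SVP in the gas phase that comes to -37.4 kcal/mol. Then comes a reaction energy in electronic energy between the separate, relaxed molecules of the two sides at B3LYP-D3(BJ)/def2-TZVP//B3LYP-D3(BJ)/def2-SVP in the gas phase that comes to -37.9 kcal/mol. The fourth level has a reaction energy in electronic energy between the separate, relaxed molecules of the two sides at M06-2X/6-311+G(d,p)//B3LYP-D3(BJ)/def2-SVP in the gas phase that comes to -51.2 kcal/mol. The fifth has a reaction energy in electronic energy between the separate, relaxed molecules of the two sides at ωB97X-D/def2-TZVP//B3LYP-D3(BJ)/def2-SVP in the gas phase that comes to -45.4 kcal/mol.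

Now the shifts of the barrier against the level of the geometries, level by level. To start, in electronic energy in the gas phase, the change from B3LYP-D3(BJ)/def2-SVP to B3LYP/6-31G(d)//B3LYP-D3(BJ)/def2-SVP raises the barrier, counted from the separated molecules, by 6.3 kcal/mol. Next, in electronic energy in the gas phase, the change from B3LYP-D3(BJ)/def2-SVP to B3LYP-D3(BJ)/def2-TZVP//B3LYP-D3(BJ)/def2-SVP raises the barrier, counted from the separated molecules, by 1.8 kcal/mol. Then, in electronic energy in the gas phase, the change from B3LYP-D3(BJ)/def2-SVP to M06-2X/6-311+G(d,p)//B3LYP-D3(BJ)/def2-SVP raises the barrier, counted from the separated molecules, by 4.3 kcal/mol. Finally, in electronic energy in the gas phase, the change from B3LYP-D3(BJ)/def2-SVP to ωB97X-D/def2-TZVP//B3LYP-D3(BJ)/def2-SVP raises the barrier, counted from the separated molecules, by 6.3 kcal/mol.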